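`C[N:1]1[C:4](=O)[CH2:7][C@H:3]1c1c(F)c(F)c(F)c(F)c1F`

What happens to this four-membered lactam when it splits in two, and how high is the barrier?

Let us take it slowly, starting with what sits on the ring. N1 carries a methyl group, and C3 carries a pentafluorophenyl ring and one hydrogen. C4 is the carbonyl carbon, and C7 is a methylene joined to both C3 and C4. The step as drawn is `C[N:1]1[C:4](=O)[CH2:7][C@H:3]1c1c(F)c(F)c(F)c(F)c1F>>C[N:1]=[C:4]=O.Fc1c(F)c(F)c([CH:3]=[CH2:7])c(F)c1F`. Reading from left to right, C7-C4 breaks and C3-N1 breaks, while C7-C3 rises to a double bond and N1-C4 rises to a double bond. The step drawn here, read from left to right, is a [2+2] cycloreversion of a beta-lactam to an alkene and an isocyanate.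

What would one expect from these structures alone? The forecaster reasoned that stretching C3-N1 would put developing charge or radical character on a carbon that the aryl ring could delocalize. It reasoned that the nitrogen lone pair and the carbonyl on C4 would be poised to build the cumulated unit once C3 left nitrogen. Breaking C7-C4 would instead place that character on an unsubstituted methylene and a carbonyl carbon with no comparable relief. C3-N1 should therefore change ahead of C7-C4. The path should run in two stages, a first phase of C3-N1 cleavage and a second in which C7-C4 gives way. The forecaster reasoned that the ring would have to open substantially before the new pi bonds formed, and it concluded that the transition state would be late. The forecaster argued that the amide unit and two sigma bonds would be disrupted with only partial compensation, and it expected the aryl group to lower the cost somewhat.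

Now for the path itself. Barriers are counted from the minimum at the reactant end of the path; unless something else is named they are given in electronic energy, in the gas phase, at B3LYP-D3(BJ)/def2-SVP. The bond orders are of Wiberg's kind, in the IAO basis. The bonds to watch are C3-N1 and C7-C4. At 50% of the stretch of the path in which the bonds change the electronic energy at B3LYP-D3(BJ)/def2-SVP in the gas phase is 50.6 kcal/mol above the minimum at the reactant end of the path, with C7-C4 at 1.60 Å (bond order 0.80), C3-N1 at 2.32 Å (0.32).

Do these two bonds change together or one after the other? C3-N1 reaches half of its change at 36% of the stretch of the path in which the bonds change, and C7-C4 reaches half of its change at 72% of that stretch. The blind forecast that C3-N1 would change before C7-C4 along the path holds: along the path C3-N1 changes before C7-C4. On the shape of the path, the forecast that the path would run in two stages does not hold: the path has a single stage.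

Where does the transition state lie? The transition state comes at 63% of the stretch of the path in which the bonds change. The blind forecast that the transition state would be late does not hold: judged by how far the bond changes have come, the transition state is central.

How high is that saddle point? The calculation arrives at a barrier in electronic energy above the minimum at the reactant end of the path at B3LYP-D3(BJ)/def2-SVP in the gas phase that comes to 52.1 kcal/mol. Beside it stands a barrier in electronic energy above the minimum at the reactant end of the path at ωB97M-V/def2-TZVP//B3LYP-D3(BJ)/def2-SVP in the gas phase that comes to 58.1 kcal/mol. The blind forecast of 43.0 kcal/mol for the barrier in electronic energy above the minimum at the reactant end of the path at B3LYP-D3(BJ)/def2-SVP in the gas phase was 9.1 kcal/mol too low.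

Now read C7-C4 and C3-N1 once more. At 75% of the stretch of the path in which the bonds change the electronic energy at B3LYP-D3(BJ)/def2-SVP in the gas phase is 49.3 kcal/mol above the minimum at the reactant end of the path, with C7-C4 at 1.90 Å (bond order 0.39), C3-N1 at 2.55 Å (0.05). At 75% of that stretch the path is not yet at its end: the energy there lies 39.5 kcal/mol above the minimum at the product end of the path. Across the step the calculation finds a 9.8 kcal/mol reaction energy in electronic energy between the minima at the two ends of the path at B3LYP-D3(BJ)/def2-SVP in the gas phase.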